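Bonds to make and break, in `[CH:2]#[N+:4][CH2-:3].C1CC1[N:5]=[CH2:6]>>C1CC1[N:5]1[CH2:3][N:4]=[CH:2][CH2:6]1`: two bonds form, C2-C6 and C3-N5, and the double bond C6-N5 drops to a single bond.

As drawn, from left to right, this step is a 1,3-dipolar cycloaddition of a nitrile ylide to an imine.

The ylide is a chain of three atoms. C2 is a terminal carbon with one hydrogen, triple-bonded to N4; N4 carries the formal positive charge and is bonded to C3, a methylene end with the formal negative charge. The imine has a methylene end as well, C6, and its nitrogen N5 carries a cyclopropyl group. New in the product is a neutral five-membered ring of C2, N4, C3, N5 and C6. C2 now bears a double bond to N4 and a single bond to C6, N5 is an amine nitrogen with three single bonds, and C3 is a methylene between N4 and N5.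

One level throughout, B3LYP-D3(BJ)/def2-SVP, gas phase, geometries and harmonic frequencies included; in this class two molecules meet at the saddle point; each barrier is taken from the separated molecules. Vibrations keep half a quantum each even at absolute zero: the zero-point energy; its change on the way to the saddle point goes into the barrier. This step has an electronic barrier of 6.4 kcal/mol; with zero-point energy it stands at 8.3 kcal/mol: a correction of +1.9 kcal/mol. In the 30 steps counted for this class the median correction is +1.7 kcal/mol, four in five from +1.3 kcal/mol to +2.0 kcal/mol; this step's correction lies inside that range. On a further step of the class add 1.7 kcal/mol to the electronic barrier and keep a margin of 0.4 kcal/mol: that held in at least four of five counted steps. Applied here the rule yields 8.1 kcal/mol, the calculation 8.3 kcal/mol; that leaves 0.2 kcal/mol, which is inside the margin.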